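`CN(C)C(=O)[C:9]1=[C:4](C(F)(F)F)[CH2:8][S:3](=O)(=O)[CH2:2]1`

What barrier does the step below have at each of six levels of theory, and how far does the number differ from level to level?

The sulfonyl group sits in the ring at S3, and S3 is bonded to the two methylene carbons C2 and C8. C8 is bonded to C4, which bears the trifluoromethyl group. C2 is bonded to C9, which bears the dimethylamide group, and a double bond joins C4 and C9. These atoms make up a five-membered ring. Written out with its labels, the reaction is `CN(C)C(=O)[C:9]1=[C:4](C(F)(F)F)[CH2:8][S:3](=O)(=O)[CH2:2]1>>CN(C)C(=O)[C:9]([C:4](C(F)(F)F)=[CH2:8])=[CH2:2].O=[S:3]=O`. Reading the two sides, C8-S3 and C2-S3 break, and S3 leaves with both of its oxygens. C8-C4 rises to a double bond, C9-C2 rises to a double bond, and C4-C9 drops to a single bond. As drawn, from left to right, this step is a cheletropic loss of sulfur dioxide from a 3-sulfolene to a diene.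

The saddle point and the minima on both sides were optimised at B3LYP-D3(BJ)/def2-SVP, and every other level is a single point on those geometries. How high is the saddle point, and what do the other levels give? For all that comes now, barriers are counted from the reactant at its lowest located minimum; unless something else is named they are given in electronic energy, in the gas phase, at B3LYP-D3(BJ)/def2-SVP. The saddle point stands at a barrier of 21.3 kcal/mol in electronic energy above the reactant at its lowest located minimum at B3LYP-D3(BJ)/def2-SVP in the gas phase.

Another basis set for the same functional brings a barrier of 24.0 kcal/mol in electronic energy above the reactant at its lowest located minimum at B3LYP-D3(BJ)/6-31G(d)//B3LYP-D3(BJ)/def2-SVP in the gas phase. A second functional gives a barrier of 35.0 kcal/mol in electronic energy above the reactant at its lowest located minimum at PBE0-D3(BJ)/def2-TZVP//B3LYP-D3(BJ)/def2-SVP in the gas phase. A third functional comes with two basis sets, the first carrying a barrier of 30.9 kcal/mol in electronic energy above the reactant at its lowest located minimum at ωB97X-D/def2-SVP//B3LYP-D3(BJ)/def2-SVP in the gas phase. Its second basis set brings a barrier of 32.2 kcal/mol in electronic energy above the reactant at its lowest located minimum at ωB97X-D/6-311+G(d,p)//B3LYP-D3(BJ)/def2-SVP in the gas phase. The last of the six levels gives a barrier of 36.0 kcal/mol in electronic energy above the reactant at its lowest located minimum at ωB97M-V/def2-TZVP//B3LYP-D3(BJ)/def2-SVP in the gas phase.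

What separates the two sides of the step? The calculation gives a reaction energy of 9.7 kcal/mol in electronic energy between the separate, relaxed molecules of the two sides at B3LYP-D3(BJ)/def2-SVP in the gas phase. Next comes a reaction energy of 12.6 kcal/mol in electronic energy between the separate, relaxed molecules of the two sides at B3LYP-D3(BJ)/6-31G(d)//B3LYP-D3(BJ)/def2-SVP in the gas phase. The second functional yields a reaction energy of 26.7 kcal/mol in electronic energy between the separate, relaxed molecules of the two sides at PBE0-D3(BJ)/def2-TZVP//B3LYP-D3(BJ)/def2-SVP in the gas phase. The third brings a reaction energy of 14.1 kcal/mol in electronic energy between the separate, relaxed molecules of the two sides at ωB97X-D/def2-SVP//B3LYP-D3(BJ)/def2-SVP in the gas phase, and then a reaction energy of 13.9 kcal/mol in electronic energy between the separate, relaxed molecules of the two sides at ωB97X-D/6-311+G(d,p)//B3LYP-D3(BJ)/def2-SVP in the gas phase. The list closes with a reaction energy of 18.4 kcal/mol in electronic energy between the separate, relaxed molecules of the two sides at ωB97M-V/def2-TZVP//B3LYP-D3(BJ)/def2-SVP in the gas phase.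

How far does each barrier stand from the one at the geometry's own level? Taking the basis set change to begin with, set against B3LYP-D3(BJ)/def2-SVP, B3LYP-D3(BJ)/6-31G(d)//B3LYP-D3(BJ)/def2-SVP raises the barrier, counted from the reactant at its lowest located minimum, by 2.7 kcal/mol, both in electronic energy in the gas phase. For the second functional, set against B3LYP-D3(BJ)/def2-SVP, PBE0-D3(BJ)/def2-TZVP//B3LYP-D3(BJ)/def2-SVP raises the barrier, counted from the reactant at its lowest located minimum, by 13.8 kcal/mol, both in electronic energy in the gas phase. For the third functional in its two basis sets, set against B3LYP-D3(BJ)/def2-SVP, ωB97X-D/def2-SVP//B3LYP-D3(BJ)/def2-SVP raises the barrier, counted from the reactant at its lowest located minimum, by 9.7 kcal/mol, both in electronic energy in the gas phase. In the same way, set against B3LYP-D3(BJ)/def2-SVP, ωB97X-D/6-311+G(d,p)//B3LYP-D3(BJ)/def2-SVP raises the barrier, counted from the reactant at its lowest located minimum, by 10.9 kcal/mol, both in electronic energy in the gas phase. Finally, set against B3LYP-D3(BJ)/def2-SVP, ωB97M-V/def2-TZVP//B3LYP-D3(BJ)/def2-SVP raises the barrier, counted from the reactant at its lowest located minimum, by 14.7 kcal/mol, both in electronic energy in the gas phase.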